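Student: If a paper quotes a barrier for the ring closure of `C=C/C=C(/C#N)C=C`, how much does that number depend on the level it was taken at?

Tutor: Start with the bonds, and keep the labelled drawing `N#C/[C:4](=[CH:2]/[CH:6]=[CH2:3])[CH:1]=[CH2:5]>>N#C[C:4]1=[CH:1][CH2:5][CH2:3][CH:6]=[CH:2]1` beside you. One new bond is needed: C3-C5 forms, and it joins the two methylene ends of the chain. The three double bonds of the chain all give way: C3-C6 drops to a single bond, C2-C4 drops to a single bond, and C1-C5 drops to a single bond. Between them, C6-C2 rises to a double bond and C4-C1 rises to a double bond. The cyano group stays on C4 throughout and takes no part in the list of changing bonds. The product `N#CC1=CCCC=C1` is a six-membered carbon ring that holds two double bonds.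

Now for the energies we need a convention, and it is this: barriers are counted from the reactant at its lowest located minimum; unless something else is named they are given in electronic energy, in the gas phase, at B3LYP-D3(BJ)/def2-SVP. The saddle point and the minima on both sides were optimised at that level; every other level named below is a single point on those structures.

So two things are open. What does a change of level do to the height of this saddle point, and in which direction? And what are the heights themselves?

Take the shifts before the heights. For the second functional in the same basis set, set against B3LYP-D3(BJ)/def2-SVP, PBE0-D3(BJ)/def2-SVP//B3LYP-D3(BJ)/def2-SVP lowers the barrier, counted from the reactant at its lowest located minimum, by 1.4 kcal/mol, both in electronic energy in the gas phase. For the third level, which has another basis set as well, set against B3LYP-D3(BJ)/def2-SVP, ωB97M-V/def2-TZVP//B3LYP-D3(BJ)/def2-SVP raises the barrier, counted from the reactant at its lowest located minimum, by 2.1 kcal/mol, both in electronic energy in the gas phase.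

Then the heights, in the same order of levels. At the geometry's own level the closure has a barrier in electronic energy above the reactant at its lowest located minimum at B3LYP-D3(BJ)/def2-SVP in the gas phase that comes to 28.0 kcal/mol. The second level yields a barrier in electronic energy above the reactant at its lowest located minimum at PBE0-D3(BJ)/def2-SVP//B3LYP-D3(BJ)/def2-SVP in the gas phase that comes to 26.5 kcal/mol. From the third level comes a barrier in electronic energy above the reactant at its lowest located minimum at ωB97M-V/def2-TZVP//B3LYP-D3(BJ)/def2-SVP in the gas phase that comes to 30.1 kcal/mol.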